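What does the barrier of this step come to in two kinds of calculation, and what do I allow for on a next step of its class?

Let us begin with the groups on the reacting atoms, as drawn in the reaction `O=S(=O)(c1ccccc1)[CH:4]=[N+:1]=[N-:9].C[C:8]#[CH:3]>>C[C:8]1=[CH:3][N:9]=[N:1][C@@H:4]1S(=O)(=O)c1ccccc1`. As drawn, from left to right, this step is a 1,3-dipolar cycloaddition of a diazo compound to an alkyne.

On the left stand two molecules. In the diazo compound, C4 carries one hydrogen and a phenylsulfonyl group. That group is bonded to C4 through its sulfur atom, which also bears two oxygens and the phenyl ring. C4 is doubly bonded to N1, N1 carries the formal positive charge, and the end atom N9 carries the formal negative charge. N9 has nothing on it besides N1. So the chain C4, N1, N9 has the sulfonyl group at one end and a bare nitrogen at the other.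

The alkyne has three carbons. C8 carries a methyl group, C3 carries one hydrogen, and the two are joined by a triple bond.

The pairing in this step is C4 with C8 and N9 with C3: the sulfonyl-bearing carbon meets the methyl-bearing carbon, and the end nitrogen meets the hydrogen-bearing carbon. Two bonds form, C4-C8 and N9-C3. C4-N1 drops to a single bond, and C8-C3 drops to a double bond.

The product has a new ring of five atoms, C4, N1, N9, C3 and C8, with no formal charges left. In it C4 is a stereocentre bearing its hydrogen and the sulfonyl group, and C8 and C3 hold their methyl group and hydrogen on a ring double bond.

Barriers from the separated molecules, in electronic energy, in the gas phase, on geometries optimised at B3LYP-D3(BJ)/def2-SVP. This step's barrier is 13.1 kcal/mol at B3LYP-D3(BJ)/def2-SVP and 17.4 kcal/mol at B3LYP-D3(BJ)/def2-TZVP: it moves by +4.3 kcal/mol. That move has a median of +2.8 kcal/mol in its class (226 steps computed alike) and runs from +1.8 kcal/mol to +4.6 kcal/mol in eight of ten: this step lies inside that span. A next step of this class computed alike: its barrier at B3LYP-D3(BJ)/def2-SVP plus the class's median, give or take 1.8 kcal/mol, is what to expect at B3LYP-D3(BJ)/def2-TZVP: it held in eight of ten or more of these steps. For this step the sum is 15.9 kcal/mol and the barrier at B3LYP-D3(BJ)/def2-TZVP 17.4 kcal/mol: 1.5 kcal/mol apart, within the allowance.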